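`C/[N:7]=[CH:5]/[C:1](C1OCCO1)=[N+:8]=[N-:9]`

N7 carries a methyl group and is doubly bonded to C5, which bears one hydrogen. C1 is bonded to C5, carries a five-membered ring with two oxygens, and holds the diazo unit of N8 and N9. The whole step is drawn as `C/[N:7]=[CH:5]/[C:1](C1OCCO1)=[N+:8]=[N-:9]>>C[n:7]1[cH:5][c:1](C2OCCO2)[n:8][n:9]1`. The step drawn here, read from left to right, is a ring closure of an alpha-diazoimine to a 1,2,3-triazole.

What can be read from the drawing alone? The new bond is N7-N9. The product holds a five-membered ring with three adjacent nitrogens.

What would one look for before any calculation? The forecaster reasoned that N9 would attack N7 across the chain, which is probably the wrong way round, as in the usual picture the lone pair of N7 attacks N9. It expected such a closure to be easy. The main cost should be the bending of the linear diazo unit and the approach of N7 to N9. The forecaster judged that the ring on C1 would do little to the electronics and would stand too far off to resist. The forecaster reasoned that a diazo unit would be rich in energy. Turning it and the imine into the triazole should set that energy free.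

How high is the saddle point? Energies are given in electronic energy at ωB97M-V/def2-TZVP//B3LYP-D3(BJ)/def2-SVP in the gas phase, unless something else is named, and a barrier is counted from the reactant at its lowest located minimum. The calculation reports a 9.2 kcal/mol barrier in electronic energy above the reactant at its lowest located minimum at ωB97M-V/def2-TZVP//B3LYP-D3(BJ)/def2-SVP in the gas phase. The blind forecast of 12.0 kcal/mol for the barrier in electronic energy above the reactant at its lowest located minimum at ωB97M-V/def2-TZVP//B3LYP-D3(BJ)/def2-SVP in the gas phase was 2.8 kcal/mol too high.

What happens when the kind of energy changes? Zero-point energy comes in with an 8.8 kcal/mol barrier in electronic energy with zero-point energy above the reactant at its lowest located minimum at ωB97M-V/def2-TZVP//B3LYP-D3(BJ)/def2-SVP in the gas phase. Next stands an 8.3 kcal/mol barrier in enthalpy above the reactant at its lowest located minimum at ωB97M-V/def2-TZVP//B3LYP-D3(BJ)/def2-SVP in the gas phase. Free energy then brings a 9.2 kcal/mol barrier in free energy (harmonic, 1 atm) above the reactant at its lowest located minimum at ωB97M-V/def2-TZVP//B3LYP-D3(BJ)/def2-SVP in the gas phase. The treatment of the low modes brings a 9.3 kcal/mol barrier in free energy (low modes after Grimme, 1 atm) above the reactant at its lowest located minimum at ωB97M-V/def2-TZVP//B3LYP-D3(BJ)/def2-SVP in the gas phase.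

What does the standard state do? The standard state names the reference at which a free energy is quoted: for a dissolved species that is a fixed concentration, for a gas a fixed pressure. On the concentration footing the calculation has a 9.2 kcal/mol barrier in free energy (harmonic, 1 M) above the reactant at its lowest located minimum at ωB97M-V/def2-TZVP//B3LYP-D3(BJ)/def2-SVP in the gas phase. Its partner with the other treatment of the low modes is a 9.3 kcal/mol barrier in free energy (low modes after Grimme, 1 M) above the reactant at its lowest located minimum at ωB97M-V/def2-TZVP//B3LYP-D3(BJ)/def2-SVP in the gas phase.

From where is the count made? Everything so far starts from the reactant at its lowest located minimum. The path offers a second starting point, and from it the count yields a 10.1 kcal/mol barrier in electronic energy above the minimum at the reactant end of the path at ωB97M-V/def2-TZVP//B3LYP-D3(BJ)/def2-SVP in the gas phase.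

Where does the step lead? The smaller basis gives a reaction energy in electronic energy between the minima at the two ends of the path at B3LYP-D3(BJ)/def2-SVP in the gas phase that comes to -23.4 kcal/mol. The path ends with a reaction energy in electronic energy between the minima at the two ends of the path at ωB97M-V/def2-TZVP//B3LYP-D3(BJ)/def2-SVP in the gas phase that comes to -26.6 kcal/mol. The calculation also has a reaction energy in electronic energy between the separate, relaxed molecules of the two sides at ωB97M-V/def2-TZVP//B3LYP-D3(BJ)/def2-SVP in the gas phase that comes to -27.5 kcal/mol. On the energy of the whole step, the blind forecast of -35.0 kcal/mol for the reaction energy in electronic energy between the separate, relaxed molecules of the two sides at ωB97M-V/def2-TZVP//B3LYP-D3(BJ)/def2-SVP in the gas phase was 7.5 kcal/mol too low.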